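`[H]/[N:4]=[C:5](N)\[C:9](C)=[N:2]\O`

A: Start from the drawing, `[H]/N=[C:5](N)\[C:9](C)=[N:2]\O`. C5 carries an amino group and the imine nitrogen N4. Its neighbour C9 carries a methyl group and is doubly bonded to N2, which bears the hydroxyl group.

B: Two carbon-nitrogen double bonds joined through C5-C9, then. Which ways can it go?

A: Two were followed. On path 1 the whole amidine carbon moves over: C5-C9 breaks and C5-N2 forms, giving `[H]/N=[C:5](N)\[N+:2](O)=[C-:9]\C`, drawn with a positive charge on N2 and a negative charge on C9.

B: And path 2?

A: There the two double bonds add across each other. C5-N2 forms and C9-N4 forms. The reacting atoms form a ring of four atoms at the transition state. The product is `C[C:9]12[NH:4][C:5]1(N)[N:2]2O`.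

B: What would one say from the structures alone?

A: The forecaster mistakenly reasoned that the negative carbon of path 1 would have nothing but a methyl group to support it, though that carbon is stabilised by the adjacent positive nitrogen. It thought that a product with separated charges should sit very high without a surrounding medium. The forecaster argued that the shift would have no electronic driving force.

B: And on the closure?

A: The forecaster judged that this barrier should be large too. Yet it reasoned that the bonds would form in a neutral, closed-shell manner, that the nitrogen lone pairs could assist, and that no full charge separation would appear. The forecaster expected that path 2 would have the lower barrier, by a clear margin.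

B: The convention, please, before any energy.

A: Throughout, the level is ωB97M-V/def2-TZVP//B3LYP-D3(BJ)/def2-SVP in the gas phase and the energies are given in electronic energy, unless something else is named; a barrier is counted from the minimum at the reactant end of the path. On the ranking, the blind forecast that path 2 would have the lower barrier does not hold: the barrier in electronic energy above the minimum at the reactant end of the path at ωB97M-V/def2-TZVP//B3LYP-D3(BJ)/def2-SVP in the gas phase on path 2, 81.5 kcal/mol, is higher than that on path 1, 76.0 kcal/mol.

B: What about the size of the separation?

A: The blind forecast of 12.0 kcal/mol for the gap by which path 2 would lie below the other, both barriers taken in electronic energy above the minimum at the reactant end of the path at ωB97M-V/def2-TZVP//B3LYP-D3(BJ)/def2-SVP in the gas phase, came out 17.5 kcal/mol too large.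

B: State the computed gap itself.

A: In the calculation, the barrier in electronic energy above the minimum at the reactant end of the path at ωB97M-V/def2-TZVP//B3LYP-D3(BJ)/def2-SVP in the gas phase of path 2 lies 5.5 kcal/mol above that of path 1, and path 1 is favoured over path 2, of the paths computed.

B: Is there a second pair of barriers to set beside these?

A: There is. Path 1 has a barrier on path 1 of 77.4 kcal/mol in electronic energy above the minimum at the reactant end of the path at B3LYP-D3(BJ)/def2-SVP in the gas phase. Path 2 has a barrier on path 2 of 81.6 kcal/mol in electronic energy above the minimum at the reactant end of the path at B3LYP-D3(BJ)/def2-SVP in the gas phase.

B: Where do the two products lie?

A: For the end points, the reaction energy in electronic energy between the minima at the two ends of the path at ωB97M-V/def2-TZVP//B3LYP-D3(BJ)/def2-SVP in the gas phase on path 2, 65.1 kcal/mol, is higher than that on path 1, 41.7 kcal/mol.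

B: Now the saddle points. How do you count how far a bond has come?

A: By bond orders: the bond orders are of Wiberg's kind, in the IAO basis, at B3LYP-D3(BJ)/def2-SVP. For the shift, C5-N2 has made 68% of its change in bond order at the transition state of path 1, and C5-C9 has made 60% of its change in bond order.

B: And its position on the path?

A: As an overall measure, the two forming and breaking bonds have made 64% of their change in bond order on average, and the transition state of path 1 is late.

B: Turn to the closure.

A: There C5-N2 has made 49% of its change in bond order at the transition state of path 2, and C9-N4 has made 67% of its change in bond order. On the sequence, at the transition state of path 2, C5-N2 is less advanced than C9-N4.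

B: Its average and position?

A: The computed bond orders say that the two forming bonds have made 58% of their change in bond order on average at the transition state of path 2, and the transition state of path 2 is central.

B: How evenly do the bonds change on each path?

A: Set side by side, the synchronicity at the transition state of path 1, 0.94, is larger than that at the transition state of path 2, 0.84.

B: C5-N2 is the one bond that both paths make. How do its shares compare?

A: For that bond, the share of its change in bond order that C5-N2 has made at the transition state of path 2, 49%, is smaller than that at the transition state of path 1, 68%.

B: Does that share go along with the barrier here?

A: In this pair the lower barrier in electronic energy above the minimum at the reactant end of the path at ωB97M-V/def2-TZVP//B3LYP-D3(BJ)/def2-SVP in the gas phase goes with the larger share of its change in bond order that C5-N2 has made at the transition state.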